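`Fc1ccc(OC[C:3](c2nccs2)=[O:4])cc1.[IrH+:7]<-1<-2<-3<-4<-5([O:6]CC[NH:5]5C)<-[cH]5[cH]4[cH]3[cH-]1[cH]25`

We begin with the organic partner, a ketone in which C3 is bonded to O4, to a thiazole ring at its carbon between nitrogen and sulfur, and to a methylene group carrying a fluorophenoxy unit. It sits beside the iridium complex on our board: `Fc1ccc(OC[C:3](c2nccs2)=[O:4])cc1.[IrH+:7]<-1<-2<-3<-4<-5([O:6]CC[NH:5]5C)<-[cH]5[cH]4[cH]3[cH-]1[cH]25>>Fc1ccc(OC[C@H:3](c2nccs2)[OH:4])cc1.[Ir+:7]<-1<-2<-3<-45([N:5](CC[O:6]5)C)<-[cH]5[cH]4[cH-]3[cH]2[cH]15`. The structures and energies stem from OrbMol v2, which is a neural network potential. As the drawing has it, C3-H7 and O4-H5 form, and Ir7-H7 and N5-H5 break. As drawn, the step is a transfer of two hydrogens, one from iridium and one from nitrogen, to a carbonyl group. The end drawing pairs a secondary alcohol with an iridium complex that holds the ring, N5 and O6. In the starting complex Ir7 bears cyclopentadienyl and an amino alkoxide. The metal also carries H7, and N5 carries H5 and a methyl group, with an ethylene bridge running from N5 to O6. This is one step of the cycle, from a complex treated as formed. The whole is neutral, as the charges drawn on the metal and on its ring cancel.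

The forecaster was given the structures, the type of step, the method and a remark on the start, and no number. The forecaster read the start as an electron-rich half-sandwich hydride, with the anionic ring and the alkoxide oxygen O6 pushing density onto Ir7 and leaving H7 strongly hydridic. It took H5 on N5 as acidic enough to hydrogen-bond to O4, pictured the carbonyl already held near the metal, and chose one concerted, asynchronous transfer outside the coordination sphere. The electron-poor thiazole ring and the aryloxymethyl group made C3 a strong acceptor, and stacking between the aromatic rings promised some attraction at a small steric cost, so it looked for a low barrier with little reorganisation beyond the hydride shift. With so reactive a pair it placed the saddle point early to central, with the hydride leading, the proton following and the new carbon-hydrogen contact still long. For the product it weighed a strong new carbon-hydrogen bond, an alcohol and an amido nitrogen donating into the metal against the lost starting hydrogen bond and a formally unsaturated metal, and it settled on moderate exothermicity.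

Now we walk the computed path. At the start and at the end the two molecules make up a single complex. In the arrangement computed, the aromatic ring on C3 faces the ring ligand of Ir7. Where has the hydride got to? At the outset Ir7-H7 is 1.59 Å, at the top 1.94 Å, and at the top C3-H7 is 1.21 Å, at the finish 1.10 Å. The forecast of 1.73 Å for Ir7-H7 at the saddle point turned out 0.21 Å too short, and on C3-H7 at the saddle the forecaster offered 1.60 Å, which is 0.39 Å too long. The hydride still bridges metal and carbon at the saddle point, nearer to carbon, while the proton is on the move. What about the proton on N5? N5-H5 passes from 1.02 Å at the outset to 1.09 Å at the top, and O4-H5 is 0.98 Å at the finish. No length is given for O4-H5 at the saddle, where the method is less sure. How does it travel across? At the top the angle N5-H5-O4 comes to 167°. And the carbonyl? O4-C3 is 1.32 Å at the top, against 1.21 Å at the outset and 1.41 Å at the finish. And the chelate on the metal? Ir7-N5 measures 2.11 Å at the top, against 2.15 Å at the outset and 1.96 Å at the finish, and Ir7-O6 goes from 2.05 Å at the outset to 1.99 Å at the top and to 1.96 Å at the finish.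

How far up do we climb? OrbMol v2 was fitted to ωB97M-V/def2-TZVPD; a small network taught at this level on similar steps corrected the electronic energies. Zero-point energy is not part of the electronic energies, while a hydrogen moves in this step. The zero is the first minimum, with gas-phase electronic energy. The path climbs to a saddle point 13.4 kcal/mol above the start. One conformer and arrangement of the partners was followed, and a lower one is not ruled out. The guess of 7.0 kcal/mol for the barrier came out 6.4 kcal/mol too low. Where does the step finish? The second minimum sits 2.3 kcal/mol below the first. That leaves 15.7 kcal/mol for the reverse step. For end minus start the guess came to -6.0 kcal/mol, 3.7 kcal/mol too low.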